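The reaction as drawn is `C[C@@:5]1(c2ccccn2)[CH:7]=[CH:3][CH2:1][S:8]1(=O)=O>>C/[C:5](c1ccccn1)=[CH:7]/[CH:3]=[CH2:1].O=[S:8]=O`. The ring of the reactant has five atoms. C5 carries a methyl group and a pyridyl ring and is bonded to S8, which bears two oxygens. C1 is a methylene group on the other side of S8, and C7 and C3 hold the ring's double bond. C5-S8 and C1-S8 break, C5-C7 rises to a double bond, C3-C1 rises to a double bond, and C7-C3 drops to a single bond. The step drawn here, read from left to right, is a cheletropic loss of sulfur dioxide from a 3-sulfolene to a diene.

The forecaster reasoned from the unsubstituted parent ring. It reasoned that the pyridyl ring and the methyl group would stabilise radical-like or allylic character developing at C5. The barrier was thought to sit beneath that of the parent. The forecaster judged that two strong sulfur-oxygen double bonds, which it mistakenly counted as gained although the reactant already has both, and a conjugated aryl diene would outweigh the loss of two moderately weak carbon-sulfur bonds, so the step should release energy.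

Barriers are counted from the reactant at its lowest located minimum; unless something else is named they are given in electronic energy, in the gas phase, at ωB97M-V/def2-TZVP//B3LYP-D3(BJ)/def2-SVP. The calculation arrives at a barrier of 33.5 kcal/mol in electronic energy above the reactant at its lowest located minimum at ωB97M-V/def2-TZVP//B3LYP-D3(BJ)/def2-SVP in the gas phase. On the height of this saddle point, the blind forecast of 30.0 kcal/mol for the barrier in electronic energy above the reactant at its lowest located minimum at ωB97M-V/def2-TZVP//B3LYP-D3(BJ)/def2-SVP in the gas phase came out 3.5 kcal/mol too low.

Several other numbers belong to this one saddle point, each in a different kind of energy. Zero-point energy is the vibrational energy that a molecule keeps even in its lowest vibrational state. Including it, the saddle point stands at a barrier of 31.4 kcal/mol in electronic energy with zero-point energy above the reactant at its lowest located minimum at ωB97M-V/def2-TZVP//B3LYP-D3(BJ)/def2-SVP in the gas phase. Going from electronic energy to electronic energy with zero-point energy at B3LYP-D3(BJ)/def2-SVP in the gas phase lowers the barrier, counted from the reactant at its lowest located minimum, by 2.1 kcal/mol. Enthalpy comes next, with a barrier of 31.9 kcal/mol in enthalpy above the reactant at its lowest located minimum at ωB97M-V/def2-TZVP//B3LYP-D3(BJ)/def2-SVP in the gas phase. The harmonic treatment of free energy brings a barrier of 30.5 kcal/mol in free energy (harmonic, 1 atm) above the reactant at its lowest located minimum at ωB97M-V/def2-TZVP//B3LYP-D3(BJ)/def2-SVP in the gas phase. With the low modes after Grimme, the saddle point stands at a barrier of 30.6 kcal/mol in free energy (low modes after Grimme, 1 atm) above the reactant at its lowest located minimum at ωB97M-V/def2-TZVP//B3LYP-D3(BJ)/def2-SVP in the gas phase. Changing the standard state yields a barrier of 30.5 kcal/mol in free energy (harmonic, 1 M) above the reactant at its lowest located minimum at ωB97M-V/def2-TZVP//B3LYP-D3(BJ)/def2-SVP in the gas phase. For the low modes after Grimme, the same change yields a barrier of 30.6 kcal/mol in free energy (low modes after Grimme, 1 M) above the reactant at its lowest located minimum at ωB97M-V/def2-TZVP//B3LYP-D3(BJ)/def2-SVP in the gas phase.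

There remains the question of where the step leads. The path closes with a 7.3 kcal/mol reaction energy in electronic energy between the minima at the two ends of the path at ωB97M-V/def2-TZVP//B3LYP-D3(BJ)/def2-SVP in the gas phase. The same two minima show a -4.8 kcal/mol reaction energy in electronic energy between the minima at the two ends of the path at B3LYP-D3(BJ)/def2-SVP in the gas phase. Separation of the products brings a 15.3 kcal/mol reaction energy in electronic energy between the separate, relaxed molecules of the two sides at ωB97M-V/def2-TZVP//B3LYP-D3(BJ)/def2-SVP in the gas phase. The blind forecast of -8.0 kcal/mol for the reaction energy in electronic energy between the separate, relaxed molecules of the two sides at ωB97M-V/def2-TZVP//B3LYP-D3(BJ)/def2-SVP in the gas phase came out 23.3 kcal/mol too low.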